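As drawn, `C/[N:6]=[N+:5](\C)[N-:1]C(=O)C(F)F.Cl[C:7]#[CH:2]>>C[N:6]1[N:5](C)[N:1](C(=O)C(F)F)[C:7](Cl)=[CH:2]1` sets a methyl group on N6, a second methyl group and a formal positive charge on the neighbouring N5, and a formal negative charge and the difluoroacetyl group on N1. In the alkyne, C7 bears chlorine and C2 bears hydrogen. The step drawn here, read from left to right, is a 1,3-dipolar cycloaddition of an azimine to an alkyne. The new bonds N6-C2 and N1-C7 form, N6-N5 drops to a single bond, and the triple bond C2-C7 becomes the ring double bond. The product holds a five-membered ring of three nitrogens and two carbons.

The forecaster reasoned that chlorine should make this alkyne more reactive than a bare alkyne. It reasoned that the acyl group should dampen the reactivity of the dipole. The forecaster expected these two influences to balance in the barrier. It expected little resistance from the groups on the two ends. For the energy of the whole step, the forecaster reasoned that trading the triple bond and the nitrogen-nitrogen pi bond for two new single bonds should run strongly downhill. It expected the relief of charge separation in the neutral ring to help. It expected the lost conjugation of the acyl group to offset part of this.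

For the energies that come, the level is ωB97M-V/def2-TZVP//B3LYP-D3(BJ)/def2-SVP in the gas phase and the energies are given in electronic energy, unless something else is named; a barrier is counted from the separated molecules. On that footing the calculation finds a barrier of 13.6 kcal/mol in electronic energy above the separated molecules at ωB97M-V/def2-TZVP//B3LYP-D3(BJ)/def2-SVP in the gas phase. Concerning the height of this climb, the blind forecast of 16.0 kcal/mol for the barrier in electronic energy above the separated molecules at ωB97M-V/def2-TZVP//B3LYP-D3(BJ)/def2-SVP in the gas phase lies 2.4 kcal/mol over the calculated value.

The same saddle point carries other numbers, and the kinds of energy can be taken in turn. The first stop is a barrier of 14.2 kcal/mol in electronic energy with zero-point energy above the separated molecules at ωB97M-V/def2-TZVP//B3LYP-D3(BJ)/def2-SVP in the gas phase. Next comes a barrier of 13.6 kcal/mol in enthalpy above the separated molecules at ωB97M-V/def2-TZVP//B3LYP-D3(BJ)/def2-SVP in the gas phase. The step to free energy brings a barrier of 26.2 kcal/mol in free energy (harmonic, 1 atm) above the separated molecules at ωB97M-V/def2-TZVP//B3LYP-D3(BJ)/def2-SVP in the gas phase. A separate treatment of the soft vibrations leaves a barrier of 26.2 kcal/mol in free energy (low modes after Grimme, 1 atm) above the separated molecules at ωB97M-V/def2-TZVP//B3LYP-D3(BJ)/def2-SVP in the gas phase. The standard state of a free energy says at what pressure or concentration each species is taken to stand. With the standard state changed, the calculation arrives at a barrier of 24.3 kcal/mol in free energy (harmonic, 1 M) above the separated molecules at ωB97M-V/def2-TZVP//B3LYP-D3(BJ)/def2-SVP in the gas phase and at a barrier of 24.3 kcal/mol in free energy (low modes after Grimme, 1 M) above the separated molecules at ωB97M-V/def2-TZVP//B3LYP-D3(BJ)/def2-SVP in the gas phase.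

The zero of the count is a choice as well. The other zero yields a barrier of 16.3 kcal/mol in electronic energy above the complex of the two partners at ωB97M-V/def2-TZVP//B3LYP-D3(BJ)/def2-SVP in the gas phase. Taken as a free energy, the count from there comes to a barrier of 18.5 kcal/mol in free energy (low modes after Grimme, 1 atm) above the complex of the two partners at ωB97M-V/def2-TZVP//B3LYP-D3(BJ)/def2-SVP in the gas phase. A further comparison concerns the distance between the two zeros. Counted from the complex of the two partners the barrier in electronic energy at B3LYP-D3(BJ)/def2-SVP in the gas phase is 4.7 kcal/mol higher than counted from the separated molecules. The depth of the complex is no sharp number here: in a double-zeta basis close partners borrow each other's basis functions, and that lowers both the complex and the transition state by a few kcal/mol against the separated molecules.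

The step leads to the ring. The path closes with a reaction energy in electronic energy between the minima at the two ends of the path at ωB97M-V/def2-TZVP//B3LYP-D3(BJ)/def2-SVP in the gas phase that comes to -54.7 kcal/mol. The geometry's own method has a reaction energy in electronic energy between the minima at the two ends of the path at B3LYP-D3(BJ)/def2-SVP in the gas phase that comes to -55.5 kcal/mol. The two sides also show a reaction energy in electronic energy between the separate, relaxed molecules of the two sides at ωB97M-V/def2-TZVP//B3LYP-D3(BJ)/def2-SVP in the gas phase that comes to -63.7 kcal/mol. The blind forecast of -45.0 kcal/mol for the reaction energy in electronic energy between the separate, relaxed molecules of the two sides at ωB97M-V/def2-TZVP//B3LYP-D3(BJ)/def2-SVP in the gas phase lies 18.7 kcal/mol over the calculated value.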